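`C[C:6]#[N+:2][CH-:7][C:4](Oc1ccccc1)=[CH2:5]>>C[C:6]1=[N:2][CH:7]=[C:4](Oc2ccccc2)[CH2:5]1`

`COC(=O)O[C:4](=[CH2:5])[CH-:7][N+:2]#[C:6]C>>COC(=O)O[C:4]1=[CH:7][N:2]=[C:6](C)[CH2:5]1`

The two reactions drawn here belong to one class: read from left to right, each is a 1,5-electrocyclisation of a C-vinyl nitrile ylide.

In both reactions the reacting skeleton is the same: a chain C6, N2, C7, C4, C5, in which C6 carries a methyl group and is triply bonded to N2, N2 is singly bonded to C7, and C7 is singly bonded to C4, which is doubly bonded to the methylene carbon C5. In each reactant N2 bears a formal positive charge and C7, which carries one hydrogen, a formal negative charge. The chain ends join: C6-C5 forms, and no bond breaks as drawn. In the same step C6-N2, a triple bond in the reactant, is a double bond in the product, C4-C5 drops to a single bond and C7-C4 rises to a double bond. The one group that is changed sits on C4: in the phenoxy member an oxygen joins C4 to a phenyl ring, and in the methoxycarbonyloxy member an oxygen joins C4 to a carbonyl carbon that bears a methoxy group. C4 is neither end of C6-C5; it is directly bonded to C5, one end of that bond. Each product is a neutral five-membered ring with one nitrogen, carrying a methyl group and the changed group.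

Gaps of 1.0 kcal/mol or less are left uncalled; all barriers here are electronic energies from one level, B3LYP-D3(BJ)/def2-SVP; a barrier means, for both members, the height above the reactant at its lowest located minimum; the energies in both media rest on the geometries optimised in the gas phase. The phenoxy member's barrier stands at 13.6 kcal/mol and the methoxycarbonyloxy member's at 14.3 kcal/mol in the gas phase: the two lie 0.7 kcal/mol apart, too close to call. The phenoxy member comes to a barrier of 13.3 kcal/mol in a conductor-like polarizable continuum model of acetonitrile, the methoxycarbonyloxy member to one of 14.6 kcal/mol, a gap of 1.3 kcal/mol with the phenoxy member as the lower. Between the gas phase and the conductor-like model of acetonitrile the two barriers move by -0.3 kcal/mol (the phenoxy member) and +0.3 kcal/mol (the methoxycarbonyloxy member): the gap (the methoxycarbonyloxy member's barrier less the phenoxy member's) goes from +0.7 kcal/mol to +1.3 kcal/mol and so moves by 0.6 kcal/mol. For the 121 pairs counted in this class, which 108 reactions make up, the sizes of the moves have these medians: 0.3 kcal/mol for a barrier, 0.3 kcal/mol for a gap; for eight of ten gaps the move is 0.6 kcal/mol or less; taken over the 58 pairs whose gap is called in the gas phase: the same order in the conductor-like model of acetonitrile in 49, the other order in none, too close to call in 9; this pair is among those counted. When a further pair of the class is taken up, the gap in the conductor-like model of acetonitrile is estimated as the gap in the gas phase, plus or minus 0.6 kcal/mol in eight cases of ten; a barrier's own median move, 0.3 kcal/mol, does not exceed a gap's 0.3 kcal/mol; these numbers are on the change of medium alone, not on how true the continuum model is. The gap of this pair moves by 0.6 kcal/mol, which lies within the 0.6 kcal/mol that covers eight cases of ten; too close to call in the gas phase, the pair's order is called in the conductor-like model of acetonitrile: the phenoxy member has the lower barrier.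

How often such an estimate holds was counted on some computed cases of the class; for further cases it may hold less often.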